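`C[C:4]#[N+:5][CH-:2][C:1](CC#N)=[CH2:6]`

The bonds at stake, C4-C6, C2-C1, C4-N5 and C1-C6, can all be read from the reaction as drawn: `C[C:4]#[N+:5][CH-:2][C:1](CC#N)=[CH2:6]>>C[C:4]1=[N:5][CH:2]=[C:1](CC#N)[CH2:6]1`. The step drawn here, read from left to right, is a 1,5-electrocyclisation of a C-vinyl nitrile ylide.

The reactant is a nitrile ylide carrying a vinyl unit, and its reacting part is an open chain of five atoms, running C4, N5, C2, C1, C6. C4 is the carbon of the nitrile end: it bears a methyl group and is joined to N5 by a triple bond. N5 carries the formal positive charge and has two neighbours, C4 and C2. C2 carries the formal negative charge and one hydrogen, and links N5 to C1. C1 is the inner carbon of the vinyl unit; besides C2 it bears a cyanomethyl group, and it is joined by a double bond to C6. C6 is the terminal methylene, with two hydrogens. The cyano group stands outside the reacting chain, and none of its bonds is among those that change.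

The two ends of the chain, C4 and C6, are the atoms that join: the C4-C6 bond forms, and it is the one new bond. No drawn bond breaks. C4-N5 drops from a triple to a double bond, C1-C6 drops to a single bond, and C2-C1 rises to a double bond. C2-N5 is drawn single on both sides of the arrow. The product is neutral, with a new five-membered ring that holds one nitrogen atom; C6 is now a ring methylene, C4 bears the methyl group and C1 the cyanomethyl group.

Gas phase, electronic energies, barriers from the reactant at its lowest located minimum; the geometries come from B3LYP-D3(BJ)/def2-SVP. This step's barrier is 13.8 kcal/mol at B3LYP-D3(BJ)/def2-SVP and 13.0 kcal/mol at B3LYP-D3(BJ)/def2-TZVP: it moves by -0.8 kcal/mol. That move has a median of -0.7 kcal/mol in its class (65 steps computed alike) and runs from -1.2 kcal/mol to -0.5 kcal/mol in eight of ten: this step lies inside that span. Add the class's median to a barrier at B3LYP-D3(BJ)/def2-SVP: in eight of ten or more of these steps the sum lay within 0.5 kcal/mol of the barrier at B3LYP-D3(BJ)/def2-TZVP; on a next step of the class allow for as much. This step's own sum, 13.1 kcal/mol, misses its barrier at B3LYP-D3(BJ)/def2-TZVP by 0.1 kcal/mol: within the allowance; taken as it is, the barrier at B3LYP-D3(BJ)/def2-SVP misses that at B3LYP-D3(BJ)/def2-TZVP by 0.8 kcal/mol; this step is itself among the 65 steps counted.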